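`Cc1nc(NCCCCCCc2ccccc2)nc(C)[c:5]1[O-:1].C[CH2:2][Br:4]`

How much of the new O1-C2 bond and how much of the old C2-Br4 bond exist at the transition state of this step? The reaction as drawn is `Cc1nc(NCCCCCCc2ccccc2)nc(C)[c:5]1[O-:1].C[CH2:2][Br:4]>>Cc1nc(NCCCCCCc2ccccc2)nc(C)[c:5]1[O:1][CH2:2]C.[Br-:4]`. As drawn, the step is a substitution of halide by an aryloxide.

The substrate carries a formal negative charge on O1, and O1 is bonded to the ring carbon C5. The ring of the substrate has six atoms, two of them nitrogen. Each ring carbon next to C5 bears a methyl group. The ring carbon between the two nitrogens bears an amino nitrogen, whose six-carbon chain carries a phenyl group at its far end. In the bromoethane, C2 is a methylene carbon bonded to Br4 and to a methyl group. Two bonds change as drawn: O1-C2 is a new bond, and C2-Br4 breaks. On the product side, Br4 is a bromide anion and O1 has lost its formal charge.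

Several questions are open. How long are the two reacting bonds at the saddle point, and how straight is the line through the three reacting atoms? What happens to C5-O1, drawn single on both sides? Which partner gives electrons?

For comparison, the calculation finds C2-Br4 at 1.98 Å at the path's start and O1-C2 measuring 1.45 Å at the end of the path. The saddle point shows 2.08 Å for O1-C2 and 2.44 Å for C2-Br4 in the transition state. The three reacting atoms define one angle, with O1-C2-Br4 at 162° in the transition state. In what follows, the charges and the Wiberg bond orders are from GFN2-xTB. The same structure has O1-C2 with a bond order of 0.31 at the saddle point and C2-Br4 with a bond order of 0.50, beside C5-O1 with a bond order of 1.27. As for the electrons, the substrate has given up charge at the transition state, and the bromoethane has taken up charge at the transition state.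

How high is the barrier? Behind structures and energies stands OrbMol v2 (a neural network potential). Here gas-phase free energy (298 K, 1 atm, low modes after Grimme) is meant, measured from the complex of both partners, unless said otherwise. For this step the computation finds a 13.7 kcal/mol barrier. The path began from one initial conformer. The potential approximates ωB97M-V with def2-TZVPD.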